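How high is the barrier here? I turn to the drawing of the ruthenium hydride and the ketone.

`O=[N+]([O-])c1cccc([C@H]([OH:5])[C@H]2CCCC[C:4]2=[O:7])c1.[RuH:6]<-1<-2<-3<-4<-56(<-[c]7([cH]5[c]1(C)[cH]2[c]4(C)[cH]73)C)<-[NH2:1]CC[N]6S(=[O:8])(C)=O>>O=[N+]([O-])c1cccc([C@H]([OH:5])[C@H]2CCCC[C@H:4]2[OH:7])c1.[Ru:6]<-1<-2<-3<-4<-56([NH:1]CC[N]6S(=O)(C)=[O:8])<-[c]6([cH]5[c]4(C)[cH]1[c]3([cH]62)C)C`

The step is a transfer of two hydrogens, one from ruthenium and one from nitrogen, to a carbonyl group. I read the labels. By the drawing, C4-H6 and O7-H1 form while Ru6-H6 and N1-H1 break. The source of both geometries and energies is OrbMol v2, which is a neural network potential. I start with the metal. Ru6 holds H6 and N1, and N1 holds H1. In the starting complex Ru6 bears mesitylene and a mesylated ethylenediamine. The other nitrogen carries the sulfonyl group with O8. The ketone is a cyclohexanone, with C4-O7 as its carbonyl. The ring carbon beside C4 carries a benzylic alcohol with a nitrophenyl group, and H5 is its hydroxyl hydrogen. At the start and at the end the two drawn molecules form one complex.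

The forecaster had the drawing, the kind of step, the method and a note on the starting form, but no number. The forecaster expected a concerted outer-sphere delivery, with the ketone kept off the metal while H6 passed to C4 and H1 passed to O7 through one ring. It reasoned that the methylated arene, a strong donor, made the hydride willing to leave, and that the sulfonyl group made H1 acidic and stabilised the amido product. It judged that the benzylic substituent beside the carbonyl added some strain and that the nitroaryl group added slight activation. It expected the free hydroxyl H5 to hydrogen bond to O8 and stabilise both the saddle and the end state. It reasoned that the contact from H1 to O7 was already formed at the start, and it concluded that the barrier was small, with hydride transfer leading and the proton following late. It judged the overall energy near thermoneutral but slightly uphill, with the bonds gained nearly balancing the carbonyl pi bond and the metal hydride lost. It pictured Ru6-H6 stretched only a little at the saddle, with C4-H6 still long.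

Now the calculation. At the saddle point the hydride lies nearer to carbon than to the metal but still bridges both, and the proton is on the move. I take the hydride first. At the saddle point C4-H6 measures 1.26 Å. For C4-H6 at the saddle the forecast came to 1.55 Å, 0.29 Å too long. Ru6-H6 reads 1.88 Å at the saddle. For Ru6-H6 at the saddle the guess stood at 1.72 Å, 0.16 Å too short. Then the proton. At the saddle point O7-H1 is 1.30 Å, and N1-H1 is 1.19 Å in the transition structure. At the saddle point O7-C4 measures 1.32 Å. The angle Ru6-H6-C4 measures 151° in the transition state, and the angle N1-H1-O7 is 168° at the saddle. Then the side chain. The distance H5···O8 is 1.9 Å in the first minimum, 2.6 Å at the saddle and 2.1 Å in the second minimum. The hydrogen bond that the forecaster expected to stabilise the saddle is largely lost there, so that part of the guess did not hold. Bond lengths at the start and the end are left out, as too few were checked.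

I turn to the energies. OrbMol v2 aims to copy ωB97M-V/def2-TZVPD, and a small network trained at this level on similar steps corrected its electronic energies. Electronic energies include no zero-point energy, and a hydrogen moves in this step. Energies are gas-phase electronic energy, counted from the starting minimum. The step climbs over a 25.0 kcal/mol barrier. One conformer and arrangement of the partners was followed, and a lower one may exist. For the barrier the forecast came to 9.0 kcal/mol, 16.0 kcal/mol too low. The step ends 10.8 kcal/mol above its start. For the end minus the start the forecast was 3.0 kcal/mol, 7.8 kcal/mol too low. The end complex faces a barrier of 14.2 kcal/mol for the way back. The path runs through to the alcohol, and it is less sure that no ion pair, with the hydride alone moved, lies on the way behind a saddle point of its own.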